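I have two molecules in front of me, and the same two start both paths: `O=[N+]([O-])c1ccc([C:3]#[N+:6][CH2-:4])cc1` and `c1coc([C:7]#[CH:2])c1`. What differs is which carbon of the alkyne bonds to which end of the other molecule. I read the atoms. C3 carries the nitrophenyl ring and is triply bonded to N6. N6 holds the formal positive charge and is joined to C4. C4 is a methylene end with the formal negative charge. In the other molecule a triple bond joins C7 to C2. C7 carries the furan ring, and C2 carries a hydrogen. C3 and C4 are the two ends of a three-atom unit, and C7 and C2 are the two ends of the alkyne unit, so a five-membered ring closes in either case. There are two ways to pair the ends.

Here is one way: `O=[N+]([O-])c1ccc([C:3]#[N+:6][CH2-:4])cc1.c1coc([C:7]#[CH:2])c1>>O=[N+]([O-])c1ccc([C:3]2=[N:6][CH2:4][CH:2]=[C:7]2c2ccco2)cc1`. C3-C7 forms and C4-C2 forms. C3, a substituted carbon, meets C7, the substituted carbon of the alkyne. This is the substituted carbon at substituted carbon path. In its product the furan ring stands on the carbon bonded to C3.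

Here is the other way: `O=[N+]([O-])c1ccc([C:3]#[N+:6][CH2-:4])cc1.c1coc([C:7]#[CH:2])c1>>O=[N+]([O-])c1ccc([C:3]2=[N:6][CH2:4][C:7](c3ccco3)=[CH:2]2)cc1`. C3-C2 forms and C4-C7 forms. C3 now meets the unsubstituted carbon C2. This is the substituted carbon at unsubstituted carbon path. In its product the furan ring stands on the carbon bonded to C4.

How long are the new bonds at each transition state? How far has each come? What barrier does each path have, and how do the two compare? I take the paths in turn.

I start with the pairing of C3 with C7 and C4 with C2. C3-C7 at the transition state of the substituted carbon at substituted carbon path, 2.52 Å, is longer than C4-C2, 2.40 Å. Next I look at bond orders: the bond orders are of Wiberg's kind, in the IAO basis, at B3LYP-D3(BJ)/def2-SVP. C3-C7 has covered 13% of the way to its product bond order at the transition state of the substituted carbon at substituted carbon path, and C4-C2 has covered 24% of the way to its product bond order.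

Now the other pairing, C3 with C2 and C4 with C7. C3-C2 at the transition state of the substituted carbon at unsubstituted carbon path, 2.37 Å, is shorter than C4-C7, 2.63 Å. I ask the same question of progress here. C3-C2 has covered 19% of the way to its product bond order at the transition state of the substituted carbon at unsubstituted carbon path, and C4-C7 has covered 16% of the way to its product bond order.

I have both saddle points. Now the heights. The level is ωB97M-V/def2-TZVP//B3LYP-D3(BJ)/def2-SVP in the gas phase and the energies are given in electronic energy, unless something else is named; a barrier is counted from the separated molecules. Both paths start from the same two molecules. The barrier in electronic energy above the separated molecules at ωB97M-V/def2-TZVP//B3LYP-D3(BJ)/def2-SVP in the gas phase on the substituted carbon at unsubstituted carbon path, 5.8 kcal/mol, and that on the substituted carbon at substituted carbon path, 6.2 kcal/mol, are about the same. I want the gap itself. The barrier in electronic energy above the separated molecules at ωB97M-V/def2-TZVP//B3LYP-D3(BJ)/def2-SVP in the gas phase of the substituted carbon at substituted carbon path and that of the substituted carbon at unsubstituted carbon path lie 0.4 kcal/mol apart, which counts as about the same. Which path, then? The substituted carbon at unsubstituted carbon path and the substituted carbon at substituted carbon path lie too close to name a winner.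

What sets the two transition states apart? I go one question at a time. How do the two new bonds of the second pairing stand against each other? At the transition state of the substituted carbon at unsubstituted carbon path, C3-C2 and C4-C7 are about equally far along. Where do the transition states stand along their paths? The transition state is early in both paths.

Now the two products, each with its five-membered ring. The reaction energy in electronic energy between the separate, relaxed molecules of the two sides at ωB97M-V/def2-TZVP//B3LYP-D3(BJ)/def2-SVP in the gas phase on the substituted carbon at unsubstituted carbon path, -101.0 kcal/mol, is lower than that on the substituted carbon at substituted carbon path, -97.9 kcal/mol.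

I return to the barriers. The barrier in electronic energy above the separated molecules at B3LYP-D3(BJ)/def2-SVP in the gas phase on the substituted carbon at unsubstituted carbon path, 2.5 kcal/mol, and that on the substituted carbon at substituted carbon path, 2.1 kcal/mol, are about the same.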